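The bonds to make and break go by the labels in `NC(=O)[c:7]1nc[cH:2][n:9][n:4]1.CC(C)(OC(F)(F)F)[C:3]#[CH:6]>>CC(C)(OC(F)(F)F)[c:3]1[c:7](C(N)=O)nc[cH:2][cH:6]1.[N:9]#[N:4]`: C7-C3 forms, C2-C6 forms, C7-N4 breaks, N9-C2 breaks. The step drawn here, read from left to right, is a Diels-Alder reaction of a triazine or pyridazine with an alkyne in which dinitrogen leaves in the same kinetic step. From the saddle point the path followed at this level leads down to the aromatic ring and dinitrogen; at the bicyclic adduct's geometry, far below the saddle point, it crosses a nearly flat shelf, falling only a little, without stopping at a minimum: on this path cycloaddition and loss of dinitrogen are one step.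

What is the ring on the left? It is a triazine, a six-membered ring of three nitrogens and three carbons. N4 and N9 are neighbours in it. C7 stands between N4 and the third ring nitrogen, and it carries a carboxamide group. C2 stands next to N9 and carries a hydrogen. An unlabelled ring carbon, also with one hydrogen, links C2 to the third nitrogen.

What is its partner? It is a terminal alkyne, with C3 and C6 joined by the triple bond as drawn. C6 carries a hydrogen. C3 carries a carbon that bears two methyl groups and a trifluoromethoxy group.

What stands on the right? The larger product is a pyridine, a six-membered ring with one nitrogen. Its ring runs from C7 to C3, on to C6 and C2, then through the unlabelled carbon and the nitrogen back to C7. C3-C6 is a ring bond of the pyridine as drawn. The carboxamide group and the carbon with the two methyl groups now stand on neighbouring ring atoms, C7 and C3. The second product is dinitrogen, with N4 and N9 joined by a triple bond as drawn.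

Reaction energies are differences between the separate, relaxed molecules of the two sides; one set of geometries, optimised at B3LYP-D3(BJ)/def2-SVP, serves both levels; the comparison is of electronic energies in the gas phase. The reaction energy of this step is -101.1 kcal/mol at M06-2X/def2-TZVP, -102.5 kcal/mol at ωB97M-V/def2-TZVP, a shift of -1.4 kcal/mol. For this class (296 counted steps), the median shift is -1.4 kcal/mol, with eight of ten between -1.8 kcal/mol and -0.9 kcal/mol; this step is among those counted and lies inside that span. With a further step of this class in hand, the class's rule gives that step's reaction energy at ωB97M-V/def2-TZVP as the one at M06-2X/def2-TZVP less 1.4 kcal/mol, allowing 0.5 kcal/mol, as far as that span reaches from the median; such a margin covers the move from one level to the other and says nothing of the error left at the second. Worked on this step, -101.1 kcal/mol less 1.4 kcal/mol makes -102.5 kcal/mol: the value at ωB97M-V/def2-TZVP, to the tenth; if the 1.4 kcal/mol is left out, the gap comes to 1.4 kcal/mol.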